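In `COC(=O)[C@]1(OC(C)=O)C[C@@H:4]2[CH:1]=[CH:3][C@H:2]1[C:6](=O)[O:8]2>>O=[C:6]=[O:8].COC(=O)[C@]1(OC(C)=O)C[CH:4]=[CH:1][CH:3]=[CH:2]1`, the bonds that have to break are C2-C6 and C4-O8, while C2-C3, C1-C4 and O8-C6 each rise to a double bond and C3-C1 drops to a single bond. As drawn, from left to right, this step is a retro-Diels-Alder loss of carbon dioxide from the bicyclic adduct of a 2-pyrone and an alkene.

The reactant `COC(=O)[C@]1(OC(C)=O)C[C@@H:4]2[CH:1]=[CH:3][C@H:2]1[C:6](=O)[O:8]2` is a bicycle with C2 and C4 as its bridgehead carbons, each bearing one hydrogen. Three bridges of two atoms join these carbons, and each pair of bridges closes a six-membered ring. One bridge is the alkene unit of C3 and C1, with one hydrogen on each atom; C3 is bonded to C2, and C1 is bonded to C4. Another bridge is the lactone: C6 is bonded to C2, carries a carbonyl oxygen, and is joined through O8 to C4. The remaining bridge holds carbon alone, a quaternary carbon bonded to C2 and a methylene group bonded to C4. The quaternary carbon bears the methyl ester group and the acetoxy group. Neither group stands on a reacting atom, and the quaternary carbon is a direct neighbour of C2.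

The lactone bridge departs as carbon dioxide, `O=[C:6]=[O:8]`, in which C6 bears two double bonds to oxygen, one of them to O8. The carbocycle stays behind as `COC(=O)[C@@]1(OC(C)=O)[CH:2]=[CH:3][CH:1]=[CH:4]C1`, and what is new in it is a diene running through C4, C1, C3 and C2. C2 now bears one hydrogen and the quaternary carbon besides its double bond, and C4 bears one hydrogen and the methylene group besides its own.

In this class one molecule passes through the saddle point; level, geometries and harmonic frequencies: B3LYP-D3(BJ)/def2-SVP, gas phase; both barriers count from the reactant at its lowest located minimum. The energy that vibrations keep at absolute zero, the zero-point energy, differs between starting point and saddle point: that difference is added. 30.9 kcal/mol in electronic energy, 28.2 kcal/mol with zero-point energy: a correction of -2.7 kcal/mol. 59 reactions of the class are counted: their median correction is -2.7 kcal/mol, and four of five run from -2.8 kcal/mol to -2.5 kcal/mol. For a further reaction of the class: its electronic barrier less 2.7 kcal/mol, margin 0.2 kcal/mol: enough in at least four of five counted reactions. 30.9 kcal/mol less 2.7 kcal/mol leaves 28.2 kcal/mol; computed: 28.2 kcal/mol; the gap, 0.0 kcal/mol, lies inside the margin.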